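What can be read off the drawings before any calculation? One reaction as drawn is `Brc1ccc([S@:7]([S:1][CH3:5])=[O:9])cc1>>[CH2:5]=[S:1].Brc1ccc([S:7][OH:9])cc1`, the other `FC(F)[S@@:7]([S:1][CH3:5])=[O:9]>>[CH2:5]=[S:1].FC(F)[S:7][OH:9]`. In each, S7 carries O9 and is joined to S1, and S1 carries C5, the methyl carbon that holds H5. The one change is the group on S7: a 4-bromophenyl ring in one member and a difluoromethyl group in the other. That group stands directly on S7, and S7 loses a bond in this step. H5-O9 forms, H5-C5 breaks and S1-S7 breaks, while C5-S1 rises to a double bond and S7-O9 drops to a single bond. The products are thioformaldehyde and a sulfenic acid that keeps the group on S7.

The drawings alone leave the barrier open, so what could one expect? From the structures one would expect two effects to pull against each other. The forecaster reasoned that a difluoromethyl group would drain density from S7 and O9, and that the weaker base would on its own raise the barrier. The same group should stabilize the negative character building up on the departing fragment as S1-S7 stretches, and that should lower the barrier. The forecaster judged that cleavage of S1-S7 would be further advanced than the hydrogen transfer, so that the second effect would outweigh the first. The 4-bromophenyl ring was thought to withdraw as well, but the two fluorines were expected to pull harder. The forecaster expected the difluoromethyl member to have the lower barrier, and it reasoned that the partial cancelling of the two effects would limit the gap.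

Here the level is ωB97M-V/def2-TZVP//B3LYP-D3(BJ)/def2-SVP in the gas phase, energies are told in electronic energy and a barrier is measured from the reactant at its lowest located minimum, save where something else is named. The direction comes first: the blind forecast that the difluoromethyl member would have the lower barrier holds: the barrier in electronic energy above the reactant at its lowest located minimum at ωB97M-V/def2-TZVP//B3LYP-D3(BJ)/def2-SVP in the gas phase for the 4-bromophenyl member, 29.9 kcal/mol, is higher than that for the difluoromethyl member, 28.3 kcal/mol. As one difference, the barrier in electronic energy above the reactant at its lowest located minimum at ωB97M-V/def2-TZVP//B3LYP-D3(BJ)/def2-SVP in the gas phase of the difluoromethyl member lies 1.6 kcal/mol below that of the 4-bromophenyl member. On the size of that gap, the blind forecast of 2.0 kcal/mol for the gap by which the difluoromethyl member would lie below the other, both barriers taken in electronic energy above the reactant at its lowest located minimum at ωB97M-V/def2-TZVP//B3LYP-D3(BJ)/def2-SVP in the gas phase, came out 0.4 kcal/mol too large, which counts as a hit.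

A gap between two barriers leaves open what happens at the saddle points. What has to be known next is how each transition state is built, bond by bond, and that needs a yardstick. By bond order is meant the Wiberg bond order in the IAO basis, at B3LYP-D3(BJ)/def2-SVP. The group stands on S7. The bond to ask about is S1-S7, then H5-C5 and H5-O9. Do these three stand at different points in either member? At the transition state of the 4-bromophenyl member, H5-O9, H5-C5 and S1-S7 are about equally far along. And in the other member? H5-O9, H5-C5 and S1-S7 are about equally far along at the transition state of the difluoromethyl member. Does any share of bond change, or the synchronicity, set the pair apart? The two members are about the same in the mean share of their change in bond order that the three forming and breaking bonds have made, the share of its change in bond order that H5-O9 has made, the share of its change in bond order that H5-C5 has made, the share of its change in bond order that S1-S7 has made and the synchronicity, all at the transition state. Where on the path does the saddle point stand? The transition state is central in both members. And where does the step end, once the separate products are reached? The reaction energy in electronic energy between the separate, relaxed molecules of the two sides at ωB97M-V/def2-TZVP//B3LYP-D3(BJ)/def2-SVP in the gas phase for the difluoromethyl member, 21.8 kcal/mol, is lower than that for the 4-bromophenyl member, 26.1 kcal/mol. One check remains: what do the two barriers come to at the level that gave the geometries? The barrier in electronic energy above the reactant at its lowest located minimum at B3LYP-D3(BJ)/def2-SVP in the gas phase for the 4-bromophenyl member, 18.3 kcal/mol, and that for the difluoromethyl member, 17.5 kcal/mol, are about the same.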